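Take the structures as drawn: `N#Cc1cccc([C:1](/[CH:7]=[CH:3]\[CH:5]=[CH2:11])=[CH:9]/[CH:6]=[CH2:2])c1>>N#Cc1cccc([C:1]2=[CH:7]/[CH:3]=[CH:5]\[CH2:11][CH2:2]/[CH:6]=[CH:9]\2)c1`. What sits on the reacting atoms? C2 and C11 are methylene ends and carry no group at all. The phenyl ring with its cyano group stands on C1, inside the chain, and C1 is joined to C7 and C9. The product holds an eight-membered ring. Which bonds change? C11-C2 is the new bond that closes the ring. C5-C3, C7-C1 and C9-C6 each rise to a double bond, and C11-C5, C3-C7, C1-C9 and C6-C2 each drop to a single bond.

As drawn, from left to right, this step is an 8 pi electrocyclic ring closure of an octatetraene. The barrier is counted from the lowest conformer of the tetraene; the reactant end of the computed path is a coiled form of the chain that lies above that conformer, so a height counted from that end is smaller and is not the barrier of the reaction.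

The geometries come from B3LYP-D3(BJ)/def2-SVP: the saddle point and the minima on both sides were optimised there, and each other level you meet today is a single point on those structures. So what is open? How high is the barrier, and how far does the number differ from one level to the next?

One convention comes first: unless something else is named, barriers are counted from the reactant at its lowest located minimum and given in electronic energy, in the gas phase, at B3LYP-D3(BJ)/def2-SVP. On that footing the climb comes out as a 12.4 kcal/mol barrier at B3LYP-D3(BJ)/def2-SVP in the gas phase, in electronic energy, above the reactant at its lowest located minimum. The whole step comes to a -14.3 kcal/mol reaction energy at B3LYP-D3(BJ)/def2-SVP in the gas phase, in electronic energy, between the reactant and the product, each at its lowest located minimum.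

Which level do you take next? Take one with the same basis set as the geometry's own level. That single point gives a 14.5 kcal/mol barrier at B3LYP/def2-SVP//B3LYP-D3(BJ)/def2-SVP in the gas phase, in electronic energy, above the reactant at its lowest located minimum. Beside it stands a -13.0 kcal/mol reaction energy at B3LYP/def2-SVP//B3LYP-D3(BJ)/def2-SVP in the gas phase, in electronic energy, between the reactant and the product, each at its lowest located minimum. From B3LYP-D3(BJ)/def2-SVP to B3LYP/def2-SVP//B3LYP-D3(BJ)/def2-SVP the barrier, counted from the reactant at its lowest located minimum, rises by 2.1 kcal/mol; both barriers are in electronic energy in the gas phase.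

Now keep the functional of the geometry's own level and change the basis set. One choice gives an 11.9 kcal/mol barrier at B3LYP-D3(BJ)/6-31G(d)//B3LYP-D3(BJ)/def2-SVP in the gas phase, in electronic energy, above the reactant at its lowest located minimum. With it comes a -14.2 kcal/mol reaction energy at B3LYP-D3(BJ)/6-31G(d)//B3LYP-D3(BJ)/def2-SVP in the gas phase, in electronic energy, between the reactant and the product, each at its lowest located minimum. From B3LYP-D3(BJ)/def2-SVP to B3LYP-D3(BJ)/6-31G(d)//B3LYP-D3(BJ)/def2-SVP the barrier, counted from the reactant at its lowest located minimum, moves by 0.5 kcal/mol: the two values count as about the same; both barriers are in electronic energy in the gas phase. The other choice gives a 13.4 kcal/mol barrier at B3LYP-D3(BJ)/def2-TZVP//B3LYP-D3(BJ)/def2-SVP in the gas phase, in electronic energy, above the reactant at its lowest located minimum. With that one comes a -10.9 kcal/mol reaction energy at B3LYP-D3(BJ)/def2-TZVP//B3LYP-D3(BJ)/def2-SVP in the gas phase, in electronic energy, between the reactant and the product, each at its lowest located minimum.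

What remains? Two other functionals, on one shared basis set. The first yields a 15.6 kcal/mol barrier at M06-2X/def2-TZVP//B3LYP-D3(BJ)/def2-SVP in the gas phase, in electronic energy, above the reactant at its lowest located minimum. You also get a -15.5 kcal/mol reaction energy at M06-2X/def2-TZVP//B3LYP-D3(BJ)/def2-SVP in the gas phase, in electronic energy, between the reactant and the product, each at its lowest located minimum. From B3LYP-D3(BJ)/def2-SVP to M06-2X/def2-TZVP//B3LYP-D3(BJ)/def2-SVP the barrier, counted from the reactant at its lowest located minimum, rises by 3.2 kcal/mol; both barriers are in electronic energy in the gas phase. The second yields a 15.8 kcal/mol barrier at ωB97X-D/def2-TZVP//B3LYP-D3(BJ)/def2-SVP in the gas phase, in electronic energy, above the reactant at its lowest located minimum. Next to it you have a -16.6 kcal/mol reaction energy at ωB97X-D/def2-TZVP//B3LYP-D3(BJ)/def2-SVP in the gas phase, in electronic energy, between the reactant and the product, each at its lowest located minimum. From B3LYP-D3(BJ)/def2-SVP to ωB97X-D/def2-TZVP//B3LYP-D3(BJ)/def2-SVP the barrier, counted from the reactant at its lowest located minimum, rises by 3.4 kcal/mol; both barriers are in electronic energy in the gas phase.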